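`CCC(=O)[C:7]1=[CH:1][CH:9]=[CH:3][S:2][C:5]1(C)C>>CCC(=O)[C:7](/[CH:1]=[CH:9]\[CH:3]=[S:2])=[C:5](C)C`

`C[C:5]1(C)[S:2][CH:3]=[CH:9][CH:1]=[C:7]1c1ccc(C#N)cc1>>C[C:5](C)=[C:7](c1ccc(C#N)cc1)/[CH:1]=[CH:9]\[CH:3]=[S:2]`

One class holds both reactions shown: taken from left to right as drawn, either one is a six-electron ring opening of a 2H-thiopyran, in which the bond from sulfur to the saturated ring carbon breaks, to an open-chain thiocarbonyl compound with a cis middle double bond.

One change separates the two structures: the group on C7, a propanoyl group in the propanoyl member and a 4-cyanophenyl group in the 4-cyanophenyl member. Left-hand side, both members: a ring of six atoms, one of them sulfur, with two ring double bonds and a saturated ring carbon carrying two methyl groups. Going round that ring, the labels run S2, C3, C9, C1, C7, C5 and back to S2, and C5 is the carbon with the two methyl groups. Right-hand side, both members: no ring, just an open chain with the same atoms in the same sequence, S2 at one end and C5 with its methyl groups at the other.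

Bond changes, told once for both: S2-C5 breaks. S2-C3 rises to a double bond, C5-C7 rises to a double bond, and C1-C9 rises to a double bond. C7-C1 drops to a single bond, and C9-C3 drops to a single bond.

Where the changed group sits: directly on C7 on both sides, so on an atom whose bonds change, and C7 is bonded to C5, one end of the broken bond. The propanoyl group is attached through its carbonyl carbon. The 4-cyanophenyl group is attached through a benzene ring carbon, with its cyano group further off, at the para position of that ring.

A reaction energy is, for both members, the difference between the reactant and the product, each at its lowest located minimum, left-hand side subtracted from right-hand side; reactants and products keep their gas-phase structures, and the solvent model is applied to these in a single-point calculation; lower means more negative or less positive, and a lower member is named only where the two differ by more than 1.0 kcal/mol; neither the kind of energy nor the level changes: each number is an electronic reaction energy at B3LYP-D3(BJ)/def2-SVP.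

The propanoyl member has a reaction energy of 18.3 kcal/mol in the gas phase, the 4-cyanophenyl member one of 16.1 kcal/mol; the two differ by 2.2 kcal/mol, with the 4-cyanophenyl member the lower.

In a conductor-like polarizable continuum model of toluene the propanoyl member shows a reaction energy of 17.6 kcal/mol, the 4-cyanophenyl member one of 15.5 kcal/mol; the two differ by 2.1 kcal/mol, with the 4-cyanophenyl member the lower.

The difference, the 4-cyanophenyl member's reaction energy less the propanoyl member's, is itself a reaction energy: that of a formal exchange, the 4-cyanophenyl member's reaction run forwards and the propanoyl member's run backwards.

Between the gas phase and the conductor-like model of toluene the shifts in reaction energy are -0.7 kcal/mol for the propanoyl member, -0.6 kcal/mol for the 4-cyanophenyl member; the difference reads -2.2 kcal/mol in the gas phase and -2.1 kcal/mol in the conductor-like model of toluene and so changes by 0.1 kcal/mol.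

For this class the count runs over 222 pairs, which draw on 205 reactions: this change of medium shifts a reaction energy by 0.7 kcal/mol and the difference within a pair by 0.3 kcal/mol, median sizes; in eight pairs out of ten the difference changes by at most 0.6 kcal/mol; ranking is possible in the gas phase for 181 pairs: in the conductor-like model of toluene the ranking comes out the same in 177, opposite in none, too close to call in 4; this pair was itself counted.

For a pair of the class that was not counted, take the difference as it stands in the gas phase and use that value in the conductor-like model of toluene: eight pairs out of ten stay within 0.6 kcal/mol; the lower member stays the lower in 177 of 181 pairs that can be ranked; one reaction energy alone shifts by 0.7 kcal/mol in the median, at least double the 0.3 kcal/mol of a difference; the accuracy of the continuum model is not what these counts test.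

For this pair the rule is off by 0.1 kcal/mol, a miss within the 0.6 kcal/mol that covers eight pairs in ten; the ranking is the same both times: the 4-cyanophenyl member lies lower in the gas phase and in the conductor-like model of toluene.

How often such an estimate holds was counted on some computed cases of the class; for further cases it may hold less often.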